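Let us start with what is drawn on the board. Both paths begin from `C[C:8]1(C)[O:7][CH2:5]1`, a three-membered ring of C8, O7 and C5. C8 carries two methyl groups and has no hydrogen of its own. C5 is a methylene carbon bonded to O7 and to C8.

Now the fork. On path 2, written `C[C:8]1(C)[O:7][CH2:5]1>>C[CH:8](C)[O+:7]=[CH-:5]`, C8-C5 breaks, C5-H5a breaks and C8-H5a forms, so the ring opens and the hydrogen ends up on the carbon that bears the methyl groups. On path 1, written `CC1(C)[O:7][CH2:5]1>>CC1(C)[O+:7]=[C-:5]1.[H][H]`, C5-H5b breaks, C5-H5a breaks and H5b-H5a forms, so a hydrogen molecule leaves and the ring stays closed. Either way C5 is left with a formal negative charge next to a positively charged O7.

What would one say from the structures alone? The forecaster reasoned that the divalent carbon of path 1 would sit awkwardly inside the small ring, and that the oxygen lone pair could give it little help there. It reasoned that nothing of the ring's tension would be released on that path, and that the methyl groups would be too remote from the reacting carbon to assist. For path 2 the forecaster pictured an open chain in which oxygen should donate freely into the empty orbital. The forecaster thought that the two methyl groups would support positive character at the carbon receiving the hydrogen. The forecaster expected that path 2 would have the lower barrier, by a clear margin.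

A word on our convention: unless something else is named, an energy here is an electronic energy at ωB97M-V/def2-TZVP on geometries from B3LYP-D3(BJ)/def2-SVP in the gas phase, and a barrier is counted from the minimum at the reactant end of the path. On the ranking, the blind forecast that path 2 would have the lower barrier holds: the barrier in electronic energy above the minimum at the reactant end of the path at ωB97M-V/def2-TZVP//B3LYP-D3(BJ)/def2-SVP in the gas phase on path 1, 95.0 kcal/mol, is higher than that on path 2, 78.2 kcal/mol. As for the size of the difference, the blind forecast of 15.0 kcal/mol for the gap by which path 2 would lie below the other, both barriers taken in electronic energy above the minimum at the reactant end of the path at ωB97M-V/def2-TZVP//B3LYP-D3(BJ)/def2-SVP in the gas phase, came out 1.8 kcal/mol too small, which counts as a hit.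

We write the gap itself on the board: the barrier in electronic energy above the minimum at the reactant end of the path at ωB97M-V/def2-TZVP//B3LYP-D3(BJ)/def2-SVP in the gas phase of path 2 lies 16.8 kcal/mol below that of path 1. In the calculation, path 2 is favoured over path 1, of the paths computed.

Next we ask how the two saddle points differ, bond by bond. To be clear on terms, bond orders are Wiberg bond orders in the IAO basis, at B3LYP-D3(BJ)/def2-SVP. We take path 2 to begin with: C8-H5a has made 74% of its change in bond order at the transition state of path 2, C5-H5a has made 78% of its change in bond order, and C8-C5 has made 70% of its change in bond order. By the computed criterion, the transition state of path 2 is late. Turning to path 1, H5b-H5a has made 27% of its change in bond order at the transition state of path 1, C5-H5b has made 37% of its change in bond order, and C5-H5a has made 30% of its change in bond order. Here the transition state of path 1 is early. Side by side, the mean share of their change in bond order that the three forming and breaking bonds have made at the transition state of path 2, 74%, is larger than that at the transition state of path 1, 31%.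

How does the mean share of bond change go with the barrier in this pair?

In this pair the lower barrier in electronic energy above the minimum at the reactant end of the path at ωB97M-V/def2-TZVP//B3LYP-D3(BJ)/def2-SVP in the gas phase goes with the larger mean share of their change in bond order that the three forming and breaking bonds have made at the transition state.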